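Which atoms form the ring in which the bonds change? At the saddle point of `C/[C:4](C(=O)O)=[CH:3]\[CH:5](C)[CH:8]=O>>C[C:4](C(=O)O)([CH:8]=O)/[CH:3]=[CH:5]/C`, the reacting atoms C3, C4, C5 and C8 form a ring of four atoms. This step is classed by the bonds that change in it: a carbon-carbon bond forms, a carbon-carbon bond breaks, a carbon-carbon single bond becomes a double bond and a carbon-carbon double bond becomes a single bond; the other members are steps that start from one molecule, taken from two public data sets and computed anew, that share this pattern. Membership goes by the changing bonds and by which of them share an atom, not by what else the molecule bears; the largest member has 10 non-hydrogen atoms.

What does the reactant carry at these atoms? It is one open chain. C4 bears a methyl group and a carboxylic acid group and is double-bonded to C3. C3 bears one hydrogen and is joined to C5. C5 is a saturated carbon with one hydrogen, a methyl group and a formyl group. The carbon of that formyl group is C8, which bears one hydrogen and a doubly bonded oxygen. Across the C4-C3 double bond, the methyl group on C4 is drawn on the same side as C5, and the carboxylic acid group on the opposite side.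

Which bonds change, and between which atoms? C8 is the atom that changes partner. The C5-C8 bond breaks and the C4-C8 bond forms. C5-C3 rises to a double bond. C4-C3 drops to a single bond.

What does each reacting atom bear in the product? C4 is now a quaternary carbon, bound to its methyl carbon, its carboxylic acid carbon, C3 and C8. C3 bears one hydrogen. C5 bears one hydrogen and a methyl group, and across the new double bond that methyl group is drawn opposite C4.

The two barriers are taken from the minimum at the reactant end of the path; one level serves throughout, B3LYP-D3(BJ)/def2-SVP in the gas phase, for geometries and harmonic frequencies too; in this class one molecule passes through the saddle point. At absolute zero the vibrations still hold energy, the zero-point energy; its change up to the saddle point corrects the electronic barrier. A correction of -1.6 kcal/mol leads from this step's barrier of 48.3 kcal/mol in electronic energy to 46.7 kcal/mol with zero-point energy. -2.6 kcal/mol is the median correction over 812 of the class's steps, and -3.5 kcal/mol to -1.4 kcal/mol holds four in five of them; the step told here lies inside that range. With only the electronic barrier of a further step in hand: take off 2.6 kcal/mol, keep 1.2 kcal/mol as margin; at least four of five counted steps lay inside. The rule's answer for this step is 45.7 kcal/mol, the calculated barrier 46.7 kcal/mol; they part by 1.0 kcal/mol: inside the margin.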